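The groups around the reacting atoms can be read off the drawn reaction, `c1(ccc(cc1)N1CCN(CC1)C(OC(C)(C)C)=O)C(N(c1cc[n+](c[c:9]1)[O-])C[CH:5]=[CH2:4])=O>>c1cc(C(=O)N2c3[c:9]([CH2:4][CH:5]C2)c[n+]([O-])cc3)ccc1N1CCN(CC1)C(OC(C)(C)C)=O`. C9 is a carbon of a pyridine ring, drawn without hydrogen and with an unpaired electron. The ring nitrogen carries a formal positive charge and bears an oxygen with a formal negative charge. The ring carbon next to C9 bears an amide nitrogen. One substituent on that nitrogen is a carbonyl group joined to a benzene ring, which holds at its para position a piperazine capped by a tert-butyl carbamate. The other substituent is the allyl group: a methylene links the amide nitrogen to C5, and C5 is double-bonded to the terminal carbon C4. In kind, the step is a six-membered ring closure by an aryl radical on an allyl group. C4-C9 is the one bond drawn as forming, and no bond is drawn as breaking. C4-C5 becomes single, and in the product C5 carries the unpaired electron.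

How far apart are C4 and C9 at the transition state, and how far has C4-C5 stretched there? The drawn double bond appears in the calculation with C4-C5 at 1.32 Å at the start of the path. The optimised saddle point has C4-C9 at 2.36 Å in the transition structure, with C4-C5 at 1.34 Å at the transition state. The closed ring contains C4-C9 measuring 1.51 Å at the path's end, with a C4-C5 distance of 1.49 Å at the product end.

What remains are the energies. For these, the zero is the starting minimum, with gas-phase electronic energy. Both energies and geometries rest on the neural network potential OrbMol v2. How high is the climb to the transition state? The ring closure requires a barrier of 3.2 kcal/mol. And where does the product lie in energy? The step comes out with a -41.3 kcal/mol reaction energy between the path's two minima. The barrier comes from one starting conformer. The potential mimics ωB97M-V with def2-TZVPD.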